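`CO[C:4]1=[C:3](F)[CH2:7][S:5](=O)(=O)[CH2:8]1>>CO[C:4]([C:3](F)=[CH2:7])=[CH2:8].O=[S:5]=O`

`COC(OC)[C:3]1=[C:4](OC)[CH2:8][S:5](=O)(=O)[CH2:7]1>>COC(OC)[C:3]([C:4](OC)=[CH2:8])=[CH2:7].O=[S:5]=O`

Each of the two reactions drawn here, read from left to right, is a cheletropic loss of sulfur dioxide from a 3-sulfolene to a diene.

Both reactants are five-membered rings that contain one sulfur atom bearing two oxygens. In each, C3 and C4 share the ring double bond, C7 is attached to C3, C8 is attached to C4, and S5 links C7 and C8. C4 carries a methoxy group in the fluoro member and in the dimethoxymethyl member alike. The same two bonds break in both reactions, C7-S5 and C8-S5, and no new bond forms between atoms that were unconnected. In the carbon chain, C3-C4 drops to a single bond, C7-C3 rises to a double bond and C4-C8 rises to a double bond. Each reaction gives sulfur dioxide, with S5 still bearing its two oxygens, and an open-chain diene with C7 and C8 as its methylene ends. The one group that differs is attached to C3: a fluorine atom in the fluoro member, and in the dimethoxymethyl member a carbon bearing one hydrogen and two methoxy groups. C3 has no breaking bond of its own. It is bonded directly to C7, an atom of a breaking bond, and the group stays on C3 in the diene.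

No structure is optimised anew in the solvent model: the geometries are the gas-phase ones; a gap is called only where it is larger than 1.0 kcal/mol; the kind of energy and the level stay the same throughout: electronic energy, at B3LYP-D3(BJ)/def2-SVP; either member's barrier starts from the reactant at its lowest located minimum. The fluoro member's barrier stands at 19.5 kcal/mol and the dimethoxymethyl member's at 17.5 kcal/mol in the gas phase: the two lie 2.0 kcal/mol apart, and the dimethoxymethyl member has the lower barrier. For the fluoro member the barrier in a conductor-like polarizable continuum model of toluene is 18.9 kcal/mol, for the dimethoxymethyl member it is 18.0 kcal/mol, a gap of 0.9 kcal/mol: too close to call. Set against the gas phase, the conductor-like model of toluene moves the fluoro member's barrier by -0.6 kcal/mol and the dimethoxymethyl member's by +0.5 kcal/mol: the gap (the dimethoxymethyl member's barrier less the fluoro member's) goes from -2.0 kcal/mol to -0.9 kcal/mol and so moves by 1.1 kcal/mol. For the 397 pairs counted in this class, which 293 reactions make up, by size, the median move is 0.6 kcal/mol for a barrier and 0.4 kcal/mol for a gap, and eight gaps of ten move by 0.8 kcal/mol or less; among the 225 pairs with a called gap in the gas phase the order is the same in the conductor-like model of toluene for 197, the other way round for none and too close to call for 28; this pair is among those counted. As for a further pair of this class, what the gap is in the gas phase serves as the estimate in the conductor-like model of toluene, and 0.8 kcal/mol is what eight of ten keep within; a single barrier moves further, though by less than twice as much: 0.6 kcal/mol in the median against 0.4 kcal/mol; how true the continuum model is lies outside these numbers. The gap of this pair moves by 1.1 kcal/mol, which lies beyond the 0.8 kcal/mol of eight in ten; the pair's order, called in the gas phase, comes too close to call in the conductor-like model of toluene.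

How often such an estimate holds was counted on some computed cases of the class; for further cases it may hold less often.

Outside that comparison, on the same geometries, the more reliable ωB97M-V/def2-TZVP gives gas-phase barriers of 32.4 kcal/mol for the fluoro member and 31.9 kcal/mol for the dimethoxymethyl member. By those values the two barriers are too close to rank.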